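`[H]/N=[C:3](/N)[C:5](C)(N)[C-:8]=[NH2+:7]`

An imino nitrogen, two amino groups and a methyl group sit on or next to the reacting atoms C3, C5, C8 and N7: `[H]/N=[C:3](/N)[C:5](C)(N)[C-:8]=[NH2+:7]>>[H]/N=[C:3](N)\[C:8]([NH2:7])=[C:5](\C)N`. In this step a carbon-carbon bond forms, a carbon-carbon bond breaks, a carbon-carbon single bond becomes a double bond and a carbon-nitrogen double bond becomes a single bond; the steps of its class, steps that start from one molecule, taken from a public data set and computed anew, all share this pattern of bonds between the same elements. Of a structure only the changing bonds, and which of them have an atom in common, decide on membership; 9 non-hydrogen atoms is the largest member's size.

Which group stands where in the reactant? C3 holds the imino nitrogen through a double bond, holds one amino group, and is bonded to C5. C5 has four single bonds: to the methyl group, to the other amino group, to C3 and to C8. C8 has two neighbours, C5 and N7, and carries the formal negative charge. N7, doubly bonded to C8, has two hydrogens and carries the formal positive charge.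

Which bonds change between these atoms? C3-C5 breaks and the new bond C8-C3 forms in the same step. C8-C5 rises to a double bond, and C8-N7 drops to a single bond. At the saddle point C3, C5 and C8 form a ring of three atoms, with N7 outside it.

What is new in the product? It has no formal charges. C3 now bears C8 in place of C5, C8 bears C3 and an amino group through N7, and a double bond joins C8 to C5, which bears the methyl and amino groups.

The two barriers told here count from the minimum at the reactant end of the path; in this class one molecule passes through the saddle point; all at B3LYP-D3(BJ)/def2-SVP in the gas phase, the geometries and harmonic frequencies too. The energy that vibrations keep at absolute zero, the zero-point energy, differs between starting point and saddle point: that difference is added to the electronic barrier. This step's barrier: 19.5 kcal/mol in electronic energy, 17.7 kcal/mol with zero-point energy; the correction is -1.8 kcal/mol. The class is counted over 114 steps: their median correction is -1.7 kcal/mol, and four in five of them fall between -2.2 kcal/mol and -1.3 kcal/mol; the step told here lies inside that range. With 1.7 kcal/mol taken off, the electronic barrier met the barrier with zero-point energy within 0.5 kcal/mol in at least four of five counted steps; the same serves for a further step of the class. Applied here the rule yields 17.8 kcal/mol, the calculation 17.7 kcal/mol; that leaves 0.1 kcal/mol, which is inside the margin.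

How often such an estimate holds was counted on some computed cases of the class; for further cases it may hold less often.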